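What barrier does the step `c1cc([C:6](/[CH:4]=[CH:5]/COC[CH:9]=[CH2:1])=[CH2:8])ccn1>>c1cc([C:6]2=[CH:4][C@@H:5]3COC[C@H:9]3[CH2:1][CH2:8]2)ccn1` face, how long are its two new bonds at the transition state, and where on the path does that state lie?

At first sight of these structures the forecaster judged that neither reacting partner would be strongly polarized. The step drawn here, read from left to right, is an intramolecular Diels-Alder reaction.

The drawing can be read along the chain. C8 is a terminal methylene carbon joined by a double bond to C6. C6 carries the pyridyl group and is joined by a single bond to C4, and C4 is joined by a double bond to C5. From C5 a tether of methylene, oxygen and methylene runs to C9, and C9 is joined by a double bond to the terminal carbon C1. The four carbons C8, C6, C4 and C5 are the diene, and C9 and C1 are the alkene partner. The two bonds that form are C5-C9 and C8-C1. On the product side C4-C6 rises to a double bond, while C5-C4, C6-C8 and C9-C1 each drop to a single bond. The product holds a six-membered carbon ring fused to a five-membered ring that contains the oxygen. The two rings meet at C5-C9, and the path treated here is the trans one: at the saddle point the two atoms on those carbons that lie in neither ring are on opposite sides of that bond.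

The forecaster reasoned that the pyridyl group on C6 would only weakly narrow the frontier orbital gap of the diene. It thought that the alkene would bring no activation of its own. The forecaster thought that the tether would bring the two ends into reach. It reasoned that a three-atom link would span the forming ring awkwardly in the trans arrangement. The forecaster judged the barrier by weighing these thoughts against one another. The forecaster reasoned that the tether would tighten the approach at C5-C9, so that bond should be the more developed of the two. The forecaster expected the untethered terminal pair C8-C1 to trail it. The forecaster thought that the pi bonds would be only partly reorganized at this stage. It reasoned that both forming bonds would still be distant from their final lengths, and it concluded that the transition state would be central.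

Now the energies. The level is ωB97M-V/def2-TZVP//B3LYP-D3(BJ)/def2-SVP in the gas phase and the energies are given in electronic energy with zero-point energy, unless something else is named; a barrier is counted from the minimum at the reactant end of the path. The step costs a barrier of 24.2 kcal/mol in electronic energy with zero-point energy above the minimum at the reactant end of the path at ωB97M-V/def2-TZVP//B3LYP-D3(BJ)/def2-SVP in the gas phase. The blind forecast of 26.0 kcal/mol for the barrier in electronic energy with zero-point energy above the minimum at the reactant end of the path at ωB97M-V/def2-TZVP//B3LYP-D3(BJ)/def2-SVP in the gas phase lies 1.8 kcal/mol over the calculated value and counts as a hit. Across the whole step the calculation arrives at a reaction energy in electronic energy with zero-point energy between the minima at the two ends of the path at ωB97M-V/def2-TZVP//B3LYP-D3(BJ)/def2-SVP in the gas phase that comes to -35.3 kcal/mol.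

Next comes the geometry of the saddle point, beginning with the contact at the tether end. The optimised structure has C5-C9 at 2.23 Å at the transition state. The forecast of 2.15 Å for C5-C9 is 0.08 Å shorter than the calculated value and counts as a hit. The finished ring carries C5-C9 at 1.53 Å at the product end of the path. The terminal contact is the other one to read. Here the saddle point has C8-C1 at 2.29 Å at the transition state. The forecast of 2.35 Å for C8-C1 is 0.06 Å longer than the calculated value and counts as a hit. In the finished ring this bond stands as C8-C1 at 1.54 Å at the product end of the path. Side by side, C8-C1 at the transition state, 2.29 Å, is longer than C5-C9, 2.23 Å.

How far have these bonds come? The bond orders are of Wiberg's kind, in the IAO basis and the charges are IAO charges, at B3LYP-D3(BJ)/def2-SVP. The bond order of C5-C9 at the transition state, 0.31, and that of C8-C1, 0.35, are about the same. C5-C9 has made 31% of its change in bond order at the transition state, and C8-C1 has made 35% of its change in bond order. At the transition state, C8-C1 and C5-C9 are about equally far along, and along the path C8-C1 and C5-C9 change together. The path runs in one stage. The bonds of the diene carry a bond order of 1.30 for C4-C6 at the transition state, a bond order of 1.52 for C5-C4 and a bond order of 1.48 for C6-C8. The alkene partner shows a bond order of 1.54 for C9-C1. The two forming bonds have made 33% of their change in bond order on average. The blind forecast that the transition state would be central does not hold: this is an early transition state.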